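Four carbon atoms take part in the new bonds of `COc1ccc([C:3]#[N+:1][CH2-:8])cc1.FC[C:7]#[CH:5]>>COc1ccc([C:3]2=[N:1][CH2:8][C:7](CF)=[CH:5]2)cc1`, and as drawn each carries something of its own: C3 bears a para-methoxyphenyl group, C8 bears two hydrogens, C5 bears one hydrogen, and C7 bears a fluoromethyl group. The step drawn here, read from left to right, is a 1,3-dipolar cycloaddition of a nitrile ylide to an alkyne.

The nitrile ylide `[CH2-:8][N+:1]#[C:3]c1ccc(OC)cc1` has a chain of three heavy atoms at its reacting end: C3, N1 and C8. C3 is the nitrile carbon, drawn with a triple bond to N1 and a single bond to the phenyl ring. N1 carries a formal positive charge and has no substituent beyond its two neighbours in the chain. C8 carries a formal negative charge and is a methylene end. The methoxy group stands on the ring carbon para to C3, outside the set of reacting atoms. The alkyne `[CH:5]#[C:7]CF` has C5 as its terminal carbon and C7 as its internal carbon. The fluorine stands on the methylene carbon attached to C7, one atom removed from the alkyne itself.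

Two bonds form. C3-C5 forms between the nitrile carbon and the terminal alkyne carbon. C8-C7 forms between the methylene end of the ylide and the alkyne carbon that bears the fluoromethyl group. The aryl-bearing carbon thus joins the hydrogen-bearing end of the alkyne. C5-C7 drops to a double bond. The product `COc1ccc([C:3]2=[N:1][CH2:8][C:7](CF)=[CH:5]2)cc1` holds a five-membered ring with one nitrogen in it. In this product C3 is doubly bonded to nitrogen and keeps its para-methoxyphenyl group, C8 is a methylene carbon lying between N1 and C7, C7 keeps its fluoromethyl group, and C5 keeps its hydrogen. The drawing of the product carries no formal charges.

Energies are electronic, at B3LYP-D3(BJ)/def2-SVP in the gas phase, counted from the complex of the two partners; how far a bond has come means the share made of its change in Wiberg bond order between the path's two ends. The step has a barrier of 5.9 kcal/mol and a reaction energy of -91.9 kcal/mol. At the saddle point C3-C5 measures 2.41 Å (bond order 0.22) and C8-C7 measures 2.62 Å (bond order 0.17). On the mean the two forming bonds have come 17% of their way at the saddle point; the 207 steps of its class computed alike show a median of 19%, eight of ten between 16% and 20%: this step lies at the lower edge of that span, within a point of its end. Of these steps the half with a reaction energy of -86.8 kcal/mol or under has its saddle points at a median of 18%, the other half at 19%: within a point of each other: in this class the two halves do not part; this step is of the more downhill half. Three classes, computed alike and ordered by their median reaction energies, each with that median and, behind it, the median of how far the bonds have come at its saddle points: this step's own class, 207 steps: -86.8 kcal/mol, 19%; 32 steps of the kind a cycloreversion of a primary ozonide to a carbonyl oxide and a carbonyl compound: -10.1 kcal/mol, 54%; 78 steps of the kind a selenoxide syn elimination: -6.5 kcal/mol, 46%. Eight of ten or more of the steps of this step's class keep within 3 points of its median; allow for as much on a next step of the class.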